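`C[C:6]([O:9][C@@H:3](C(N)=O)[CH:1]=[CH2:4])=[CH2:5]>>C[C:6](=[O:9])[CH2:5][CH2:4]/[CH:1]=[CH:3]\C(N)=O`

`CC(=O)[C@@H:3]([CH:1]=[CH2:4])[O:9][C:6](C)=[CH2:5]>>CC(=O)/[CH:3]=[CH:1]\[CH2:4][CH2:5][C:6](C)=[O:9]`

Taken from left to right as drawn, the one reaction is a Claisen-type [3,3]-sigmatropic rearrangement of an allyl vinyl or allyl aryl ether, sulfide or amine and so is the other.

One group separates the two reactions: on C3, the carbamoyl member, drawn in the first line, has a carbamoyl group, and the acetyl member, drawn in the second line, has an acetyl group. In each member the left-hand side is one open-chain ether, with O9 linking C3 to C6. C3 carries the varied group and a hydrogen and is bonded to C1, and C1 is double-bonded to the methylene end C4. C6 carries a methyl group and is double-bonded to the methylene end C5. The right-hand side is also one open chain: a methyl ketone at C6, then C5 and C4 as two methylene carbons, then a cis double bond between C1 and C3 that ends in the varied group. In both members C5-C4 forms and O9-C3 breaks. C6-O9 rises to a double bond, C3-C1 rises to a double bond, C5-C6 drops to a single bond, and C1-C4 drops to a single bond. The varied group sits directly on C3, an atom whose bonds change: on the left C3 holds O9, and on the right C3 is one end of the C3-C1 double bond.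

Reaction energies are ranked with their signs, the more negative being the lower, and not ranked at 1.0 kcal/mol or less apart; reactants and products keep the structures optimised at B3LYP-D3(BJ)/def2-SVP, at whichever level their energy is computed; gas phase and electronic energy are common to the four reaction energies; right-hand side less left-hand side, taken between the reactant and the product, each at its lowest located minimum: that is either member's reaction energy.

For the reaction energy at B3LYP/def2-SVP the calculation returns -24.4 kcal/mol for the carbamoyl member and -22.9 kcal/mol for the acetyl member; the difference comes to 1.5 kcal/mol, and the lower value belongs to the carbamoyl member.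

The carbamoyl member has a reaction energy of -24.4 kcal/mol at B3LYP-D3(BJ)/def2-SVP, the acetyl member one of -23.2 kcal/mol; the difference comes to 1.2 kcal/mol, and the lower value belongs to the carbamoyl member.

The acetyl member's reaction energy less the carbamoyl member's equals the energy of an exchange on paper, in which the acetyl member's reaction runs forwards and the carbamoyl member's backwards.

The carbamoyl member's reaction energy shifts by 0.0 kcal/mol between B3LYP/def2-SVP and B3LYP-D3(BJ)/def2-SVP; the acetyl member's shifts by -0.3 kcal/mol; the difference reads +1.5 kcal/mol at B3LYP/def2-SVP and +1.2 kcal/mol at B3LYP-D3(BJ)/def2-SVP and so changes by 0.3 kcal/mol.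

The count for this class covers 1,479 pairs built from 1,517 reactions: the median shift of a reaction energy is 1.5 kcal/mol in size, the median change of a difference 0.7 kcal/mol; eight in ten differences change by 1.5 kcal/mol or less; a lower member is named at B3LYP/def2-SVP in 1,088 pairs; at B3LYP-D3(BJ)/def2-SVP that member stays lower in 931, gives way in 5, and the call is too close in 152; this pair was itself counted.

For a pair of the class that was not counted, take the difference at B3LYP-D3(BJ)/def2-SVP to be its value at B3LYP/def2-SVP: within 1.5 kcal/mol of that value eight times out of ten; the ranking is kept in 931 of 1,088 ranked pairs; for a single reaction energy the median shift is 1.5 kcal/mol, two times the difference's 0.7 kcal/mol or more; the counts compare one setting with the other and give no verdict on either level.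

Held against that rule, this pair's difference changes by 0.3 kcal/mol, within the rule's 1.5 kcal/mol; at B3LYP/def2-SVP as at B3LYP-D3(BJ)/def2-SVP, the lower reaction energy belongs to the carbamoyl member.

How often such an estimate holds was counted on some computed cases of the class; for further cases it may hold less often.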